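The question is how high the barrier of `Fc1c(F)c(F)c([N:6]=[N+:2]=[N-:8])c(F)c1F.C/[CH:5]=[CH:1]\C=O>>C[C@H:5]1[N:8]=[N:2][N:6](c2c(F)c(F)c(F)c(F)c2F)[C@H:1]1C=O` stands, how long the two new bonds are at its saddle point, and where along the path that saddle point lies.

The forecaster was given the two structures, the bonds that change, the level and the medium; it saw no number of the calculation. As drawn, from left to right, this step is a 1,3-dipolar cycloaddition of an azide to an alkene. Partner A is `[N-:8]=[N+:2]=[N:6]c1c(F)c(F)c(F)c(F)c1F`, which bears N2, N6 and N8, and partner B is `C/[CH:5]=[CH:1]\C=O`, which bears C1 and C5. In partner A the chain of three nitrogens runs from N6, which carries the pentafluorophenyl ring, through N2 to the terminal N8. In partner B the double bond C1-C5 carries the aldehyde group on C1 and the methyl group on C5. Two bonds form, N6-C1 and N8-C5, and they close a ring of five atoms that runs C1, C5, N8, N2, N6 and back to C1. As drawn, C1-C5 drops to a single bond and N6-N2 drops to a single bond.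

The forecaster reasoned that the aldehyde group would pull density out of the double bond, which would make C5 the electrophilic site. It mistook N8 for the nucleophilic end, which in an azide is the substituted nitrogen, here N6. On the same mistaken view, the forecaster judged N6 much less available, arguing that its lone pair would be delocalised into the ring. The forecaster therefore expected the main orbital interaction to run from N8 into C5. It expected N8-C5 to be the shorter of the two new bonds at the saddle point, with N6-C1 closing behind it. The forecaster reasoned that the pentafluorophenyl ring would reduce the nucleophilicity of the azide. It judged the aldehyde only a moderate acceptor, so it expected a pairing that was not strongly activated. The forecaster reasoned that the s-trans arrangement would keep the carbonyl oxygen away from the incoming azide. The forecaster expected bond formation to be moderately advanced on one side and lagging on the other, and it concluded that the transition state would be central.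

Now to the calculation, with the geometry of the saddle point before any energy. The path runs in one stage. The optimised structure has N6-C1 measuring 2.18 Å at the transition state. The forecast of 2.32 Å for N6-C1 came out 0.14 Å too long, which counts as a hit. The other new bond shows N8-C5 measuring 2.01 Å. The forecast of 2.14 Å for N8-C5 came out 0.13 Å too long, which counts as a hit. Side by side, N8-C5 at the transition state, 2.01 Å, is shorter than N6-C1, 2.18 Å. The closed ring has N6-C1 measuring 1.46 Å at the product end of the path and N8-C5 measuring 1.49 Å.

The state of the bonds at the saddle point needs a definition: by bond order is meant the Wiberg bond order in the IAO basis, by charge the IAO charge, at B3LYP-D3(BJ)/def2-SVP. In those terms the structure carries a bond order of 0.29 for N6-C1 at the transition state and a bond order of 0.44 for N8-C5. The bonds that the two partners bring along stand there with a bond order of 1.37 for N6-N2, a bond order of 1.42 for C1-C5 and a bond order of 2.06 for N8-N2. On the progress of the new bonds, N6-C1 has covered 30% of the way to its product bond order, and N8-C5 has covered 44% of the way to its product bond order. The two forming bonds have made 37% of their change in bond order on average, and the structure has a synchronicity of 0.81 at the transition state. As for where the saddle point lies on the path, the blind forecast that the transition state would be central does not hold: the saddle point is early.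

Charge passes between the partners at this point: partner B has given up 0.04 e of charge at the transition state, and partner A has taken up 0.04 e of charge at the transition state. On the frontier orbitals of the two partners, the gap from the HOMO of partner A to the LUMO of partner B at B3LYP-D3(BJ)/def2-SVP, 5.2 eV, and the gap from the HOMO of partner B to the LUMO of partner A at B3LYP-D3(BJ)/def2-SVP, 5.1 eV, are about the same.

Energies enter here, and they need a convention: here the level is B3LYP-D3(BJ)/def2-TZVP//B3LYP-D3(BJ)/def2-SVP in the gas phase, energies are told in electronic energy and a barrier is measured from the complex of the two partners, save where something else is named. The cost of bringing the two partners into their saddle-point shapes is the next item. The 24.0 kcal/mol of electronic energy to distort partner A, the 8.9 kcal/mol of electronic energy to distort partner B and the electronic interaction energy of -21.3 kcal/mol between them add up to the barrier of 11.6 kcal/mol in electronic energy above the separated molecules at B3LYP-D3(BJ)/def2-SVP in the gas phase. Beside it stands a 21.3 kcal/mol barrier at B3LYP-D3(BJ)/def2-SVP in the gas phase, in electronic energy, above the complex of the two partners. One caution: in a basis of this size each partner borrows the other's basis functions once the two are close, which lowers the complex and the transition state by a few kcal/mol against the separated molecules (basis-set superposition). The medium is a further item on this climb. At B3LYP-D3(BJ)/def2-SVP, in electronic energy, the SMD (solvation model based on density) continuum model of toluene in place of the gas phase moves the barrier, counted from the separated molecules, by 0.6 kcal/mol: the two values count as about the same. The polar end of the media tried comes next. At B3LYP-D3(BJ)/def2-SVP, in electronic energy, the SMD (solvation model based on density) continuum model of acetonitrile in place of the gas phase moves the barrier, counted from the separated molecules, by 0.8 kcal/mol: the two values count as about the same. Across the whole step the calculation has a reaction energy of -9.6 kcal/mol at B3LYP-D3(BJ)/def2-TZVP//B3LYP-D3(BJ)/def2-SVP in the gas phase, in electronic energy, between the minima at the two ends of the path. The height of the barrier is the remaining item, and the calculation arrives at a 22.4 kcal/mol barrier at B3LYP-D3(BJ)/def2-TZVP//B3LYP-D3(BJ)/def2-SVP in the gas phase, in electronic energy, above the complex of the two partners. The blind forecast of 22.0 kcal/mol for the barrier in electronic energy above the complex of the two partners at B3LYP-D3(BJ)/def2-TZVP//B3LYP-D3(BJ)/def2-SVP in the gas phase came out 0.4 kcal/mol too low, which counts as a hit. With the geometries unchanged, a better level, ωB97M-V/def2-TZVP, gives this step a barrier of 24.6 kcal/mol above the complex of the two partners and a reaction energy of -20.3 kcal/mol.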